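`CC(C)C1(C)CC[C:5](=[O+:7][O-:4])[CH2:1]C1`

The bonds to be made and broken are H1-O4 and H1-C1, in this reaction: `CC(C)C1(C)CC[C:5](=[O+:7][O-:4])[CH2:1]C1>>CC(C)[C@]1(C)CC[C:5]([O:7][OH:4])=[CH:1]C1`. The step drawn here, read from left to right, is a 1,4-shift of a hydrogen from the syn alkyl group of a carbonyl oxide to its end oxygen. The reactant is built on a six-membered carbon ring. One ring carbon, C5, carries the carbonyl oxide: it is double-bonded to O7, which bears the formal positive charge and is joined to O4, which bears the formal negative charge. Next to C5 in the ring stands C1, a methylene carbon with H1 as one of its two hydrogens. The ring carbon opposite C5 is quaternary and bears a methyl group and an isopropyl group. H1 passes from C1 to O4, C1-C5 rises to a double bond, and C5-O7 drops to a single bond. The product is a neutral ring alkene with no formal charges: C5 now bears a hydroperoxy group, with the former H1 on O4, and C1 is a vinylic carbon with one hydrogen. Gas phase, electronic energies, barriers from the reactant at its lowest located minimum; the geometries come from B3LYP-D3(BJ)/def2-SVP. Between B3LYP/def2-SVP and B3LYP-D3(BJ)/def2-SVP this step's barrier moves by -0.1 kcal/mol: from 14.8 kcal/mol to 14.7 kcal/mol. The median move among 63 steps of its class computed alike is +0.2 kcal/mol; between -0.4 kcal/mol and +1.9 kcal/mol fall eight of ten moves: this step lies inside that span. The class's median move is small, +0.2 kcal/mol, so it is the allowance that counts; what carries over to a next step computed alike is the barrier at B3LYP/def2-SVP plus the class's median, with an allowance of 1.7 kcal/mol, as an estimate of the barrier at B3LYP-D3(BJ)/def2-SVP: of the steps counted, eight of ten or more bear that out. Left as they are, this step's two barriers are 0.1 kcal/mol apart; once the median is added the distance is 0.3 kcal/mol (the sum: 15.0 kcal/mol): within the allowance; here the barrier at B3LYP/def2-SVP taken as it is lies nearer than the sum. The 63 steps counted do not include this step.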